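`[BH3-:9][NH3+:1].FC(F)[C:4](c1ccccc1Cl)=[O:6]`

Start with the carbonyl carbon. C4 is double-bonded to O6 and carries two carbon groups. One is a difluoromethyl group, whose carbon stands right next to C4 and holds two fluorines and one hydrogen. The other is a phenyl ring with a chlorine on the ring position beside the carbon joined to C4. As drawn, this molecule is a ketone, and neither C4 nor O6 holds a hydrogen. The other molecule is small: B9 and N1 are joined to each other, and each holds three hydrogens and nothing else. It has no carbon group at all. H9 is one of the three hydrogens on B9, and H1 is one of the three on N1. As drawn, B9 has a formal negative charge and N1 a formal positive one. The reaction as drawn is `[BH3-:9][NH3+:1].FC(F)[C:4](c1ccccc1Cl)=[O:6]>>[BH2:9][NH2:1].FC(F)[C@H:4](c1ccccc1Cl)[OH:6]`.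

The step drawn here, read from left to right, is a transfer of two hydrogens from an amine borane to a carbonyl group.

Follow the two named hydrogens through the drawing. H1 starts on N1 and ends on O6, so the H1-N1 bond breaks and the H1-O6 bond forms. H9 starts on B9 and ends on C4, so the B9-H9 bond breaks and the H9-C4 bond forms. That makes two bonds that form and two that break, all in the same step, and the two partners are the whole of what is drawn on the left. The C4-O6 bond drops to a single bond, and O6 becomes the oxygen of a hydroxyl group. C4 now holds four different groups: the former H9, the hydroxyl group, the difluoromethyl group and the chlorinated phenyl ring. The product alcohol is drawn as one mirror-image form. The difluoromethyl group and the ring stay on C4 throughout, and the drawing changes none of their bonds. On the other side, B9 and N1 are still joined in the small product. Each of them now holds two hydrogens, and the formal charges are gone from the drawing.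

Counted from the complex of the two partners, the energies are electronic, at B3LYP-D3(BJ)/def2-SVP in the gas phase; how far a bond has come is measured by the share made of its change in Wiberg bond order from end to end of the path. 6.5 kcal/mol is the barrier, -21.8 kcal/mol the reaction energy. The saddle point in numbers: H1-O6 1.42 Å (bond order 0.25), H9-C4 1.42 Å (bond order 0.39), H1-N1 1.12 Å (bond order 0.64) and B9-H9 1.37 Å (bond order 0.52). At the saddle point the four forming and breaking bonds have come 36% of their way on the mean; its class, 235 steps computed alike, has a median of 38%, with eight of ten from 34% to 40%: this step lies inside that span. Halved at the median of their reaction energies, -17.5 kcal/mol, these steps show a median of 36% at the saddle points of the more downhill half and of 39% in the other half: in this class the bonds have come less far at the saddle points of the more downhill steps; this step is of the more downhill half. Three classes, computed alike and ordered by their median reaction energies, each with that median and, behind it, the median of how far the bonds have come at its saddle points: a gas-phase insertion of a singlet carbene into the O-H bond of a single alcohol molecule, 86 steps: -65.5 kcal/mol, 48%; this step's class, 235 steps: -17.5 kcal/mol, 38%; a retro-Diels-Alder loss of an alkyne from a 7-oxanorbornadiene to a furan, 224 steps: +11.2 kcal/mol, 60%. Within 4 points of the median of this step's class: there lie eight of ten or more of its steps, and so much a next step of the class has to allow for; less far the more downhill that next step is.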